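`c1ccc([C:5]([O:1][CH2:8][CH:9]=[CH2:4])=[S:7])cc1`

You asked: how high is the barrier of this rearrangement, and which of the numbers people quote is the barrier?

Start with what the drawing shows. A phenyl ring sits on C5, and C5 also carries O1 by a single bond and S7 by a double bond. O1 bears the allyl chain C8, C9, C4, whose double bond is C9-C4. Here is the step as drawn: `c1ccc([C:5]([O:1][CH2:8][CH:9]=[CH2:4])=[S:7])cc1>>c1ccc([C:5](=[O:1])[S:7][CH2:4][CH:9]=[CH2:8])cc1`.

The step drawn here, read from left to right, is a concerted [3,3] rearrangement of an O-allylic thiono compound to the S-allylic thiolo compound.

S7-C4 forms and O1-C8 breaks. C5-O1 rises to a double bond and S7-C5 drops to a single bond. C9-C4 drops to a single bond and C8-C9 rises to a double bond. At the saddle point the six reacting atoms form a ring, shaped as a chair.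

The forecaster reasoned that the barrier should stay under that of the all-oxygen analogue because the carbon-sulfur double bond given up would be weak. The forecaster expected the step to be exothermic, since a strong carbon-oxygen double bond would replace that weak bond.

One convention before any number: barriers are counted from the reactant at its lowest located minimum; unless something else is named they are given in electronic energy, in the gas phase, at ωB97M-V/def2-TZVP//B3LYP-D3(BJ)/def2-SVP.

For the bare electronic energy, the calculation gives a 32.8 kcal/mol barrier in electronic energy above the reactant at its lowest located minimum at ωB97M-V/def2-TZVP//B3LYP-D3(BJ)/def2-SVP in the gas phase. The blind forecast of 25.0 kcal/mol for the barrier in electronic energy above the reactant at its lowest located minimum at ωB97M-V/def2-TZVP//B3LYP-D3(BJ)/def2-SVP in the gas phase was 7.8 kcal/mol too low.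

Now walk through the kinds of energy. Zero-point energy comes next, and with it the saddle point stands at a 31.5 kcal/mol barrier in electronic energy with zero-point energy above the reactant at its lowest located minimum at ωB97M-V/def2-TZVP//B3LYP-D3(BJ)/def2-SVP in the gas phase. With enthalpy the count stands at a 31.1 kcal/mol barrier in enthalpy above the reactant at its lowest located minimum at ωB97M-V/def2-TZVP//B3LYP-D3(BJ)/def2-SVP in the gas phase. Harmonic free energy brings a 32.6 kcal/mol barrier in free energy (harmonic, 1 atm) above the reactant at its lowest located minimum at ωB97M-V/def2-TZVP//B3LYP-D3(BJ)/def2-SVP in the gas phase. Going from electronic energy to free energy (harmonic, 1 atm) at B3LYP-D3(BJ)/def2-SVP in the gas phase moves the barrier, counted from the reactant at its lowest located minimum, by 0.2 kcal/mol, which counts as about the same.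

The treatment of low modes after Grimme gives each vibration an entropy between that of a harmonic oscillator and that of a free rotor, closer to the rotor the softer the vibration, and it leaves zero-point energy and enthalpy harmonic. With those low modes the free energy shows a 32.2 kcal/mol barrier in free energy (low modes after Grimme, 1 atm) above the reactant at its lowest located minimum at ωB97M-V/def2-TZVP//B3LYP-D3(BJ)/def2-SVP in the gas phase. The standard state comes last, with a 32.6 kcal/mol barrier in free energy (harmonic, 1 M) above the reactant at its lowest located minimum at ωB97M-V/def2-TZVP//B3LYP-D3(BJ)/def2-SVP in the gas phase beside a 32.2 kcal/mol barrier in free energy (low modes after Grimme, 1 M) above the reactant at its lowest located minimum at ωB97M-V/def2-TZVP//B3LYP-D3(BJ)/def2-SVP in the gas phase.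

The zero of the count is a choice as well. Back in electronic energy, the minimum at the reactant end of the path is a starting point of its own, with a 23.5 kcal/mol barrier in electronic energy above the minimum at the reactant end of the path at ωB97M-V/def2-TZVP//B3LYP-D3(BJ)/def2-SVP in the gas phase.

Now to where the step leads. The path ends with a reaction energy in electronic energy between the minima at the two ends of the path at ωB97M-V/def2-TZVP//B3LYP-D3(BJ)/def2-SVP in the gas phase that comes to -16.3 kcal/mol. The calculation also has a reaction energy in electronic energy between the minima at the two ends of the path at B3LYP-D3(BJ)/def2-SVP in the gas phase that comes to -14.8 kcal/mol. It also reports a reaction energy in electronic energy between the separate, relaxed molecules of the two sides at ωB97M-V/def2-TZVP//B3LYP-D3(BJ)/def2-SVP in the gas phase that comes to -12.2 kcal/mol. The blind forecast of -19.0 kcal/mol for the reaction energy in electronic energy between the separate, relaxed molecules of the two sides at ωB97M-V/def2-TZVP//B3LYP-D3(BJ)/def2-SVP in the gas phase was 6.8 kcal/mol too low.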